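`COC(OC)[C:5]#[N+:9][S-:7].CS[CH:3]=[CH2:2]`

A dimethoxymethyl group sits on C5 and a methylsulfanyl group on C3 in the reaction as drawn: `COC(OC)[C:5]#[N+:9][S-:7].CS[CH:3]=[CH2:2]>>COC(OC)[C:5]1=[N:9][S:7][CH2:2][C@H:3]1SC`. As drawn, from left to right, this step is a 1,3-dipolar cycloaddition of a nitrile sulfide to an alkene.

What is each molecule? The nitrile sulfide is `COC(OC)[C:5]#[N+:9][S-:7]`. Its reacting atoms form a chain of three, C5, N9 and S7. C5 is triple-bonded to N9, which carries a formal positive charge, and S7 at the end of the chain carries a formal negative charge. C5 bears no hydrogen; its one substituent is a carbon with two methoxy groups and one hydrogen. The alkene is `CS[CH:3]=[CH2:2]`, methyl vinyl sulfide. C3 bears one hydrogen and the sulfur of the methylsulfanyl group, and C2 is a methylene end with two hydrogens.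

Which atoms become joined? Two bonds form. C5-C3 forms between the carbon end of the chain and the alkene carbon that bears sulfur. S7-C2 forms between the sulfur end of the chain and the methylene end of the alkene.

What becomes of the bonds already present? C5-N9, triple as drawn in the nitrile sulfide, is double as drawn in the product. C3-C2 drops to a single bond. The formal charges on N9 and S7 are gone from the drawn product.

What is new in the product? The structure `COC(OC)[C:5]1=[N:9][S:7][CH2:2][C@H:3]1SC` holds a five-membered ring of three carbons, one nitrogen and one sulfur. C3 is now a stereocentre, drawn in one configuration, and it keeps its methylsulfanyl group as a substituent on the ring.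

Both barriers are electronic energies in the gas phase, counted from the separated molecules, on geometries from B3LYP-D3(BJ)/def2-SVP. -1.6 kcal/mol: by so much this step's barrier moves from M06-2X/def2-TZVP, 9.5 kcal/mol, to ωB97M-V/def2-TZVP, 7.9 kcal/mol. In its class, 462 steps computed alike, the same change comes to -1.4 kcal/mol in the median and to between -2.1 kcal/mol and -0.9 kcal/mol in eight of ten: this step lies inside that span. In eight of ten or more of these steps the class's median, added to the barrier at M06-2X/def2-TZVP, gave the barrier at ωB97M-V/def2-TZVP to within 0.7 kcal/mol: on a next step of the class computed alike allow for that much. For this step too the sum came within the allowance: 8.1 kcal/mol, 0.2 kcal/mol from its barrier at ωB97M-V/def2-TZVP; without the median added the miss is 1.6 kcal/mol; this step is one of the 462 steps counted.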